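We begin with the two bonds that change in `c1cc(ccc1)-c1ccc(-c2cc([c:3](nc2)[O-:2])C#N)cc1.Fc1ccc([CH2:7][Br:5])cc1>>c1([c:3](ncc(-c2ccc(-c3ccccc3)cc2)c1)[O:2][CH2:7]c1ccc(F)cc1)C#N.[Br-:5]`: O2-C7 forms and C7-Br5 breaks. The drawing shows a substitution of halide by an aryloxide. Let us take our time over what sits around the reacting atoms. In the substrate, O2 carries the formal negative charge and is bonded to C3, a ring carbon. C3 in turn is bonded to the ring nitrogen and to the carbon bearing the cyano group. In the fluorobenzyl bromide, C7 is a methylene carbon that holds Br5 and a benzene ring, with fluorine para to C7 on that ring.

So we write our questions on the board. How far apart are O2 and C7 at the saddle, and how stretched is C7-Br5? Which of the two bonds has changed further? Which partner gives electrons, and how high is the barrier?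

We begin with the bond to bromine, which measures a C7-Br5 distance of 1.98 Å at the path's start. The saddle point shows lengths of 2.04 Å for O2-C7 and 2.49 Å for C7-Br5 at the saddle. The new bond to oxygen comes to an O2-C7 distance of 1.46 Å at the product end.

Distances alone give us only part of the bonding, so we turn to bond orders. For these numbers, charges and Wiberg bond orders were computed with GFN2-xTB. The saddle point has an O2-C7 bond order of 0.29 at the saddle point and a C7-Br5 bond order of 0.49. And what about the bond that holds O2 to the ring? Here we read a C3-O2 bond order of 1.43.

Now the electrons: which way do they go? The substrate has given up charge at the transition state, and the fluorobenzyl bromide has taken up charge at the saddle point.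

That leaves the height of the step. Energies and structures stem from a neural network potential named OrbMol v2. For the energy, gas-phase free energy (298 K and 1 atm, low modes after Grimme) is meant, measured from the two partners' complex, except where stated. The step comes out with a 16.9 kcal/mol barrier. The path began from a single starting conformer. The potential mimics ωB97M-V with def2-TZVPD.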